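Look at the two ketenes as drawn, `C[CH:5]=[C:8]=O` and `O=[C:8]=[CH:5]F`. Each meets the same aldehyde, `[O:2]=[CH:1]C(F)(F)F`. That aldehyde carries a trifluoromethyl group on C1, and O2 is its oxygen. In each ketene C8 is the central carbon and C5 the terminal one. What differs? C5 carries a methyl group in the methyl member and a fluorine in the fluoro member. That group sits directly on an atom that gains a bond. Two bonds form, C5-C1 and C8-O2. The product, `C[C@@H]1C(=O)O[C@H]1C(F)(F)F` in the methyl member, has a four-membered ring.

What should the change do? The forecaster reasoned that a methyl group would act as a mild donor and would slightly lower the acceptor character of C8. It reasoned that fluorine would pull density out of the ketene and lower the empty orbital on C8 that O2 must attack. The forecaster argued that fluorine would also destabilize the starting ketene somewhat. The forecaster judged that fluorine would reduce the nucleophilicity of C5 toward C1, but that this would be no bottleneck with so activated an aldehyde. The forecaster concluded that the fluoro member would have the lower barrier and guessed a figure for the gap.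

Unless something else is named, an energy here is an electronic energy at ωB97M-V/def2-TZVP on geometries from B3LYP-D3(BJ)/def2-SVP in the gas phase, and a barrier is counted from the separated molecules. On the order of the two barriers: the blind forecast that the fluoro member would have the lower barrier holds: the barrier in electronic energy above the separated molecules at ωB97M-V/def2-TZVP//B3LYP-D3(BJ)/def2-SVP in the gas phase for the fluoro member, 11.1 kcal/mol, is lower than that for the methyl member, 17.9 kcal/mol. In the calculation, the barrier in electronic energy above the separated molecules at ωB97M-V/def2-TZVP//B3LYP-D3(BJ)/def2-SVP in the gas phase of the methyl member lies 6.8 kcal/mol above that of the fluoro member. The blind forecast of 3.0 kcal/mol for the gap by which the fluoro member would lie below the other, both barriers taken in electronic energy above the separated molecules at ωB97M-V/def2-TZVP//B3LYP-D3(BJ)/def2-SVP in the gas phase, came out 3.8 kcal/mol too small.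

Now open the two transition states. By bond order is meant the Wiberg bond order in the IAO basis, by charge the IAO charge, at B3LYP-D3(BJ)/def2-SVP. The transition state is early in both members. The group sits on C5, and you ask about its new bond to C1 next. How long is that bond? C5-C1 at the transition state of the methyl member, 2.03 Å, is shorter than that bond at the transition state of the fluoro member, 2.25 Å. And the bond on the other side of the ring? C8-O2 at the transition state of the methyl member, 2.10 Å, is longer than that bond at the transition state of the fluoro member, 2.02 Å.

What sits on the reacting atoms? Start with the atom that carries the group: the charge on C5 at the transition state of the fluoro member, -0.02 e, is more positive than that at the transition state of the methyl member, -0.26 e. Across the forming bond, the charge on C1 at the transition state of the fluoro member, 0.17 e, and that at the transition state of the methyl member, 0.17 e, are about the same. On the aldehyde oxygen, the charge on O2 at the transition state of the methyl member, -0.50 e, is more negative than that at the transition state of the fluoro member, -0.40 e.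

Where does each step end? The reaction energy in electronic energy between the separate, relaxed molecules of the two sides at ωB97M-V/def2-TZVP//B3LYP-D3(BJ)/def2-SVP in the gas phase for the methyl member, -41.1 kcal/mol, is higher than that for the fluoro member, -49.3 kcal/mol. One more pair of barriers deserves a look: the barrier in electronic energy above the separated molecules at B3LYP-D3(BJ)/def2-SVP in the gas phase for the fluoro member, 7.3 kcal/mol, is lower than that for the methyl member, 15.5 kcal/mol.

Now turn to the central carbon of the ketene: the charge on C8 at the transition state of the fluoro member, 0.44 e, is more negative than that at the transition state of the methyl member, 0.50 e. Does the charge on C8 at the transition state go along with the barrier here?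

In this pair the lower barrier in electronic energy above the separated molecules at ωB97M-V/def2-TZVP//B3LYP-D3(BJ)/def2-SVP in the gas phase goes with the less positive charge on C8 at the transition state.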